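The five-membered ring of `c1cc([C:4]2=[CH:3][CH2:8]S[CH2:6]2)ccn1` holds one sulfur atom flanked by the saturated carbons C6 and C8, while C4 carries the pyridyl group and is doubly bonded to C3. The reaction as drawn is `c1cc([C:4]2=[CH:3][CH2:8]S[CH2:6]2)ccn1>>c1cc(-[c:4]2[cH:3][cH:8]s[cH:6]2)ccn1.[H][H]`. The step drawn here, read from left to right, is a loss of dihydrogen from a five-membered ring (a 1,4-elimination across the ring). The bonds H6-C6 and C8-H8 break and H6-H8 forms. In the ring, C6-C4 and C3-C8 gain double-bond character, and C4-C3 drops to a single bond.

The forecaster reasoned that both carbon-hydrogen bonds would have to stretch in one transition state while the two hydrogens lean toward each other. It reasoned that this cost would be paid before the new ring gained its stabilisation. For the overall balance, one would expect two carbon-hydrogen bonds to be traded for one hydrogen-hydrogen bond and one further carbon-carbon pi bond. The forecaster judged that the gain from the new ring should offset part of that cost and leave the step uphill.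

For the energies of this step, unless the sentence names something else, read every energy as electronic energy at ωB97M-V/def2-TZVP on geometries from B3LYP-D3(BJ)/def2-SVP in the gas phase and every barrier as measured from the reactant at its lowest located minimum. The calculation gives a barrier that comes to 62.6 kcal/mol in electronic energy above the reactant at its lowest located minimum at ωB97M-V/def2-TZVP//B3LYP-D3(BJ)/def2-SVP in the gas phase. The blind forecast of 45.0 kcal/mol for the barrier in electronic energy above the reactant at its lowest located minimum at ωB97M-V/def2-TZVP//B3LYP-D3(BJ)/def2-SVP in the gas phase turned out 17.6 kcal/mol too low.

The same saddle point can be quoted in other kinds of energy. With zero-point energy, the climb comes out as a barrier that comes to 57.9 kcal/mol in electronic energy with zero-point energy above the reactant at its lowest located minimum at ωB97M-V/def2-TZVP//B3LYP-D3(BJ)/def2-SVP in the gas phase. The enthalpy of activation is the difference in enthalpy between the saddle point and the reactant. For this step, the enthalpy figure is a barrier that comes to 57.3 kcal/mol in enthalpy above the reactant at its lowest located minimum at ωB97M-V/def2-TZVP//B3LYP-D3(BJ)/def2-SVP in the gas phase. Harmonic free energy brings a barrier that comes to 59.2 kcal/mol in free energy (harmonic, 1 atm) above the reactant at its lowest located minimum at ωB97M-V/def2-TZVP//B3LYP-D3(BJ)/def2-SVP in the gas phase. A change of standard state yields a barrier that comes to 59.2 kcal/mol in free energy (harmonic, 1 M) above the reactant at its lowest located minimum at ωB97M-V/def2-TZVP//B3LYP-D3(BJ)/def2-SVP in the gas phase. The treatment of the low modes then brings a barrier that comes to 58.7 kcal/mol in free energy (low modes after Grimme, 1 atm) above the reactant at its lowest located minimum at ωB97M-V/def2-TZVP//B3LYP-D3(BJ)/def2-SVP in the gas phase. Its counterpart at the other standard state is a barrier that comes to 58.7 kcal/mol in free energy (low modes after Grimme, 1 M) above the reactant at its lowest located minimum at ωB97M-V/def2-TZVP//B3LYP-D3(BJ)/def2-SVP in the gas phase.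

The next variable is the level of theory. Keeping the structures of the saddle point and of the minima on both sides as B3LYP-D3(BJ)/def2-SVP gave them, the barrier in electronic energy above the reactant at its lowest located minimum in the gas phase is 59.9 kcal/mol at B3LYP-D3(BJ)/def2-SVP, 58.9 kcal/mol at PBE0-D3(BJ)/def2-TZVP, 64.5 kcal/mol at ωB97X-D/def2-TZVP and 62.6 kcal/mol at ωB97M-V/def2-TZVP. Set against the level of the geometries, going from B3LYP-D3(BJ)/def2-SVP to ωB97X-D/def2-TZVP//B3LYP-D3(BJ)/def2-SVP, in electronic energy in the gas phase, raises the barrier, counted from the reactant at its lowest located minimum, by 4.6 kcal/mol. In the second comparison, going from B3LYP-D3(BJ)/def2-SVP to PBE0-D3(BJ)/def2-TZVP//B3LYP-D3(BJ)/def2-SVP, in electronic energy in the gas phase, moves the barrier, counted from the reactant at its lowest located minimum, by 1.0 kcal/mol: the two values count as about the same.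

Continuum solvent comes last in this survey. At B3LYP-D3(BJ)/def2-SVP, in electronic energy, a conductor-like polarizable continuum model of acetonitrile in place of the gas phase moves the barrier, counted from the reactant at its lowest located minimum, by 0.6 kcal/mol: the two values count as about the same. In the next case, at B3LYP-D3(BJ)/def2-SVP, in electronic energy, a conductor-like polarizable continuum model of toluene in place of the gas phase moves the barrier, counted from the reactant at its lowest located minimum, by 0.3 kcal/mol: the two values count as about the same. A further treatment completes the set, and at B3LYP-D3(BJ)/def2-SVP, in electronic energy, the SMD (solvation model based on density) continuum model of toluene in place of the gas phase moves the barrier, counted from the reactant at its lowest located minimum, by 0.8 kcal/mol: the two values count as about the same.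

The step leads to the aromatic-looking ring and free dihydrogen. The path closes with a reaction energy of 14.4 kcal/mol in electronic energy between the minima at the two ends of the path at ωB97M-V/def2-TZVP//B3LYP-D3(BJ)/def2-SVP in the gas phase. The geometry level returns a reaction energy of 14.3 kcal/mol in electronic energy between the minima at the two ends of the path at B3LYP-D3(BJ)/def2-SVP in the gas phase. The separated species show a reaction energy of 15.4 kcal/mol in electronic energy between the separate, relaxed molecules of the two sides at ωB97M-V/def2-TZVP//B3LYP-D3(BJ)/def2-SVP in the gas phase. The blind forecast of 10.0 kcal/mol for the reaction energy in electronic energy between the separate, relaxed molecules of the two sides at ωB97M-V/def2-TZVP//B3LYP-D3(BJ)/def2-SVP in the gas phase turned out 5.4 kcal/mol too low.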